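The bonds to be made and broken are read off the drawn step, `C/[C:1](O)=[C:8](O)/[N:6]=[CH:3]/N>>C[C:1]1(O)[CH:3](N)[N:6]=[C:8]1O`. The steps classed with this one are steps that start from one molecule, taken from a public data set and computed anew; they share one pattern of bonds with it: a carbon-carbon bond forms, a carbon-nitrogen single bond becomes a double bond, a carbon-carbon double bond becomes a single bond and a carbon-nitrogen double bond becomes a single bond. For the class it counts which bonds change and which of them share an atom, nothing else in the molecule; no member has more than 10 non-hydrogen atoms. The reactant is an open chain with four atoms in its backbone: C1, C8, N6 and C3. With the groups on that backbone it counts eight non-hydrogen atoms. C1 carries a methyl group and a hydroxyl group, and C8 carries a second hydroxyl group; these two carbons share the carbon-carbon double bond. N6 has no hydrogen and stands between C8 and C3, with its double bond to C3. C3 carries one hydrogen and an amino group. The two ends of the backbone, C1 and C3, are the atoms to be joined. One molecule goes in and one comes out, with the same atoms, so the chain closes on itself. C1-C3 forms as a new bond, the one bond of the step that forms, and none breaks outright. C8-C1 drops to a single bond, C8-N6 rises to a double bond and C3-N6 drops to a single bond. The product has a four-membered ring of C1, C3, N6 and C8. C1 now bears its methyl and hydroxyl groups on a saturated ring carbon, and C3 bears its amino group and hydrogen on another. One level throughout, B3LYP-D3(BJ)/def2-SVP, gas phase, geometries and harmonic frequencies included; in this class one molecule passes through the saddle point; each barrier is taken from the minimum at the reactant end of the path. At absolute zero the vibrations still hold energy, the zero-point energy; its change up to the saddle point corrects the electronic barrier. This step has an electronic barrier of 37.7 kcal/mol; with zero-point energy it stands at 37.6 kcal/mol: a correction of -0.1 kcal/mol. The class is counted over 190 steps: their median correction is -0.9 kcal/mol, and four in five of them fall between -1.7 kcal/mol and -0.4 kcal/mol; the step told here lies over that range. With only the electronic barrier of a further step in hand: take off 0.9 kcal/mol, keep 0.8 kcal/mol as margin; at least four of five counted steps lay inside. What the median correction gives here, 36.8 kcal/mol, misses the computed 37.6 kcal/mol by 0.8 kcal/mol: inside the margin; the margin is the longer of that range's two sides from the median, so a step beyond the end nearer the median can still lie inside it.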